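`c1ccc([C:6]#[N+:3][N-:7][C:4](c2ccncc2)=[O:1])cc1`

Notes to self on this one. C6 carries a phenyl ring and is drawn triple-bonded to N3, which bears the formal plus charge. N7, with the formal minus charge, joins N3 to C4. C4 is a carbonyl carbon: it carries O1 and a pyridine ring, attached at the ring position across from the pyridine nitrogen. The reaction as drawn: `c1ccc([C:6]#[N+:3][N-:7][C:4](c2ccncc2)=[O:1])cc1>>c1ccc(-[c:6]2[o:1][c:4](-c3ccncc3)[n:7][n:3]2)cc1`

As drawn, from left to right, this step is a ring closure of an N-acyl nitrile imine to a 1,3,4-oxadiazole.

The chain runs C6, N3, N7, C4, O1, with C6 and O1 at its two ends. Joining those ends closes a five-membered ring, and C6-O1 is the one bond that forms. With the product written in localised double bonds, C4-O1 drops to a single bond and N7-C4 rises to a double bond. C6-N3 is drawn triple in the reactant and double in that form of the product.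

The saddle point and the minima on both sides were optimised at B3LYP-D3(BJ)/def2-SVP, and every other level here is a single point on those geometries. Open questions for this step: how high is the barrier at the geometry's own level? What does each single-point level give for this saddle point? How much energy separates the two sides? How far do the numbers differ from level to level?

Start with the barrier. Energies are given in electronic energy at B3LYP-D3(BJ)/def2-SVP in the gas phase, unless something else is named, and a barrier is counted from the reactant at its lowest located minimum. The calculation arrives at a barrier in electronic energy above the reactant at its lowest located minimum at B3LYP-D3(BJ)/def2-SVP in the gas phase that comes to 6.7 kcal/mol. The first single-point level brings a barrier in electronic energy above the reactant at its lowest located minimum at ωB97X-D/def2-SVP//B3LYP-D3(BJ)/def2-SVP in the gas phase that comes to 7.3 kcal/mol. The second single-point level, which keeps the same functional and changes the basis set, brings a barrier in electronic energy above the reactant at its lowest located minimum at ωB97X-D/def2-TZVP//B3LYP-D3(BJ)/def2-SVP in the gas phase that comes to 7.1 kcal/mol.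

Now the two ends of the path. For the step from the open chain to the closed ring, the computed result is a reaction energy in electronic energy between the separate, relaxed molecules of the two sides at B3LYP-D3(BJ)/def2-SVP in the gas phase that comes to -31.6 kcal/mol. The first single-point level yields a reaction energy in electronic energy between the separate, relaxed molecules of the two sides at ωB97X-D/def2-SVP//B3LYP-D3(BJ)/def2-SVP in the gas phase that comes to -37.2 kcal/mol. From the second comes a reaction energy in electronic energy between the separate, relaxed molecules of the two sides at ωB97X-D/def2-TZVP//B3LYP-D3(BJ)/def2-SVP in the gas phase that comes to -36.9 kcal/mol.

Back to the saddle point, for the shifts against the geometry's own level, in the same order. Going from B3LYP-D3(BJ)/def2-SVP to ωB97X-D/def2-SVP//B3LYP-D3(BJ)/def2-SVP, in electronic energy in the gas phase, moves the barrier, counted from the reactant at its lowest located minimum, by 0.6 kcal/mol, which counts as about the same. For the second single-point level, going from B3LYP-D3(BJ)/def2-SVP to ωB97X-D/def2-TZVP//B3LYP-D3(BJ)/def2-SVP, in electronic energy in the gas phase, moves the barrier, counted from the reactant at its lowest located minimum, by 0.4 kcal/mol, which counts as about the same.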